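How high is the barrier for passing two hydrogens from `CONN` to `N=C=O`, and what number does each level of theory give for it?

In `CO[NH:9][NH2:5]`, N9 carries the methoxy group and H9, and its neighbour N5 carries H5 and one further hydrogen. In `O=[C:3]=[NH:8]`, C3 stands between the oxygen and N8, and N8 carries one hydrogen. H9 goes to C3 and H5 goes to N8, so C3-H9 and N8-H5 form while N9-H9 and N5-H5 break. N9-N5 rises to a double bond and N8-C3 drops to a single bond. The products are `[H]/N=N\OC` and `NC=O`. At the saddle point the reacting atoms form a ring of six atoms.

The saddle point and the minima on both sides were optimised at B3LYP-D3(BJ)/def2-SVP in gas phase, and every other level here is a single point on those structures. What is the barrier at the level of those structures, what is the reaction energy, and what do the other two levels give for each?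

What follows is electronic energy at B3LYP-D3(BJ)/def2-SVP in the gas phase wherever nothing else is named, with each barrier counted from the separated molecules. The calculation finds a barrier in electronic energy above the separated molecules at B3LYP-D3(BJ)/def2-SVP in the gas phase that comes to 38.5 kcal/mol. For the passage from reactants to products it has a reaction energy in electronic energy between the separate, relaxed molecules of the two sides at B3LYP-D3(BJ)/def2-SVP in the gas phase that comes to -6.7 kcal/mol.

The next single point keeps the basis set and leaves out the dispersion term. This one yields a barrier in electronic energy above the separated molecules at B3LYP/def2-SVP//B3LYP-D3(BJ)/def2-SVP in the gas phase that comes to 42.0 kcal/mol. The reaction comes with a reaction energy in electronic energy between the separate, relaxed molecules of the two sides at B3LYP/def2-SVP//B3LYP-D3(BJ)/def2-SVP in the gas phase that comes to -6.9 kcal/mol. At B3LYP-D3(BJ)/def2-SVP, in electronic energy, the D3(BJ) dispersion term lowers the barrier, counted from the separated molecules, by 3.5 kcal/mol.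

The last single point changes functional and basis set alike. Its result is a barrier in electronic energy above the separated molecules at M06-2X/def2-TZVP//B3LYP-D3(BJ)/def2-SVP in the gas phase that comes to 53.9 kcal/mol. For the reaction it returns a reaction energy in electronic energy between the separate, relaxed molecules of the two sides at M06-2X/def2-TZVP//B3LYP-D3(BJ)/def2-SVP in the gas phase that comes to -4.0 kcal/mol. And how far does this barrier stand from the one at the level of the structures? Going from B3LYP-D3(BJ)/def2-SVP to M06-2X/def2-TZVP//B3LYP-D3(BJ)/def2-SVP, in electronic energy in the gas phase, raises the barrier, counted from the separated molecules, by 15.4 kcal/mol.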